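How close can someone come to the barrier and to the two key distances of this step from the drawings alone?

Let us begin with what the forecaster could see, and what not. It had the drawn structures, the bonds that change and the question asked; it had no number from the calculation. The step as drawn is `C1(=O)[C@@H](O)[C@]([C@@H]2CCC(=O)O2)(Oc2c1[c:2]([cH:10][c:5]([cH:8]2)CO)[O:4][C:7](C)(C)[CH:1]=[CH2:11])C>>[C:7](=[CH:1][CH2:11][C@@H:10]1[C:5](CO)=[CH:8]C2O[C@](C)([C@H](O)C(C=2[C:2]1=[O:4])=O)[C@@H]1CCC(=O)O1)(C)C`.

Read the left side slowly. The ring carbon C2 carries O4, and O4 is joined to C7. C7 bears two methyl groups and the vinyl group made of C1 and C11. Next to C2 on the ring stands C10, a carbon with one hydrogen. Beside C10 lies C5 with its hydroxymethyl group, and then comes C8.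

Now read the right side. C11 is bonded to C10, and O4 is bonded to C2 alone. So C11-C10 forms and C7-O4 breaks. In the drawn product O4-C2 becomes a double bond and C2-C10 turns into a single bond. C10-C5 becomes single and C5-C8 becomes double. On the chain, C11-C1 becomes single and C1-C7 becomes double.

As drawn, the step is a Claisen rearrangement of an allyl aryl ether.

What did the forecaster make of this? The forecaster expected a costly step, since the ring would become a nonaromatic cyclohexadienone. The forecaster reasoned that two methyl groups on an allylic C7 would make C7-O4 unusually weak. It thought that positive charge developing on C7 would be well stabilised. The forecaster reasoned that these effects should bring the barrier down. The forecaster pictured a dissociative transition state resembling a tertiary allyl cation paired with an aryloxy fragment. It thought the acyl group beside C2 would make the aryloxy unit a better leaving fragment. C7-O4 should therefore be stretched well beyond its normal length. The forecaster expected C11-C10 to stay long, since C11 would be the unsubstituted terminus.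

Now we turn to the calculation. The source of both geometries and energies is OrbMol v2, a neural network potential. Gas-phase electronic energy is meant, measured from the minimum at the start of the path.

How high is the climb? The computation returns a 31.3 kcal/mol barrier. The blind guess of 29.0 kcal/mol for the barrier turned out 2.3 kcal/mol too low. Next comes a reaction energy of 3.1 kcal/mol, from start to end of the path. The path was followed from one starting conformer.

Let us look at the transition state itself. Bond orders are of Wiberg's kind, from GFN2-xTB. The two bonds that form and break appear as C11-C10 with a bond order of 0.29 at the transition state and C7-O4 with a bond order of 0.23. On the chain the computed structure has C1-C7 with a bond order of 1.39 and C11-C1 with a bond order of 1.52. Around C2 the picture holds O4-C2 with a bond order of 1.49 and C2-C10 with a bond order of 1.19. Across the ring atoms C10, C5 and C8 the saddle point has C10-C5 with a bond order of 1.28 and C5-C8 with a bond order of 1.52.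

Take the length of the breaking bond. The reactant has C7-O4 measuring 1.46 Å at the reactant end of the path, and the saddle point has C7-O4 measuring 2.17 Å at the saddle. The guess of 2.35 Å for C7-O4 came out 0.18 Å too long.

The forming bond comes next. The product has C11-C10 at 1.57 Å at the end of the path, and the saddle point has C11-C10 of length 2.24 Å at the transition state. The forecast of 2.55 Å for C11-C10 ended up 0.31 Å too long. The potential approximates ωB97M-V in def2-TZVPD. The energy of the saddle point was lowered by three tenths of a kcal/mol, to agree with DFT on like steps.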